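`C[C:2]1=[CH:4][CH2:7][S:5](=O)(=O)[CH2:6][CH:8]=[C:1]1C(F)F>>C/[C:2]([CH:4]=[CH2:7])=[C:1](\C(F)F)[CH:8]=[CH2:6].O=[S:5]=O`

`C[C:2]1=[CH:4][CH2:7][S:5](=O)(=O)[CH2:6][CH:8]=[C:1]1C=O>>C/[C:2]([CH:4]=[CH2:7])=[C:1](\C=O)[CH:8]=[CH2:6].O=[S:5]=O`

The two reactions drawn here belong to one class: read from left to right, each is a cheletropic loss of sulfur dioxide from a 2,7-dihydrothiepine 1,1-dioxide to a hexa-1,3,5-triene whose middle double bond is cis along the chain.

The single change between the two structures is the group on C1: a difluoromethyl group in the difluoromethyl member, a formyl group in the formyl member. The rest of the two drawings is alike. Each reactant is a seven-membered ring of six carbon atoms and one sulfur atom, S5, which carries two oxygen atoms. Going round the ring from S5, the atoms are C7, C4, C2, C1, C8 and C6. C7 and C6 are the methylene carbons bonded to S5, and C2 bears a methyl group. In both members C7-S5 breaks and C6-S5 breaks, and no bond forms between atoms that were unbonded. Within the carbon chain, each of C4-C2 and C1-C8 drops to a single bond, and each of C7-C4, C2-C1 and C8-C6 rises to a double bond. C1 keeps its three neighbours, and neither breaking bond ends on it; C8 stands between C1 and C6, which places C1 two bonds from C6 and three from S5. The products are sulfur dioxide, which holds S5, and an open chain of six carbon atoms in the order C7, C4, C2, C1, C8, C6, with methylene ends at C7 and C6, the methyl group on C2 and the varied group on C1.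

Every barrier below is an electronic energy at B3LYP-D3(BJ)/def2-SVP; one set of geometries, from the gas phase, serves both media; for either member a barrier is the height above the reactant at its lowest located minimum; which barrier is the lower is said only for gaps over 1.0 kcal/mol.

For the difluoromethyl member the barrier in the gas phase is 23.5 kcal/mol, for the formyl member it is 22.3 kcal/mol; the formyl member's is the lower by 1.2 kcal/mol.

In a conductor-like polarizable continuum model of acetonitrile the calculation gives 24.7 kcal/mol for the difluoromethyl member and 23.6 kcal/mol for the formyl member; the formyl member's is the lower by 1.1 kcal/mol.

The difluoromethyl member's barrier moves by +1.2 kcal/mol from the gas phase to the conductor-like model of acetonitrile, the formyl member's by +1.3 kcal/mol; taken as the formyl member's barrier less the difluoromethyl member's, the gap is -1.2 kcal/mol in the gas phase and -1.1 kcal/mol in the conductor-like model of acetonitrile, a move of 0.1 kcal/mol.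

Among 128 counted pairs that 92 reactions of the class form, by size, the median move is 1.2 kcal/mol for a barrier and 0.3 kcal/mol for a gap, and eight gaps of ten move by 0.6 kcal/mol or less; the order that is called in the gas phase, in 67 pairs, stands in the conductor-like model of acetonitrile in 61, is turned round in none and is too close to call in 6; this pair is among those counted.

With a further pair of the class in view, take the gap in the gas phase as the estimate of the gap in the conductor-like model of acetonitrile, usually to within 0.6 kcal/mol; a barrier by itself moves by 1.2 kcal/mol in the median, at least twice as far as a gap (0.3 kcal/mol); how true the continuum model is lies outside these numbers.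

With 0.1 kcal/mol, the move of this pair's gap lies within the allowance of 0.6 kcal/mol; and the order stands: the lower barrier is the formyl member's in the gas phase and in the conductor-like model of acetonitrile.

How often such an estimate holds was counted on some computed cases of the class; for further cases it may hold less often.

Outside that comparison, on the same geometries, the more reliable ωB97M-V/def2-TZVP gives gas-phase barriers of 40.3 kcal/mol for the difluoromethyl member and 39.5 kcal/mol for the formyl member.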